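Bonds to make in `C[CH:5]=[C:2]=O.C[Si](C)(C)CC[CH:8]=[O:6]>>C[Si](C)(C)CC[C@@H:8]1[C@H:5](C)[C:2](=O)[O:6]1`: C5-C8 and C2-O6. Nothing is drawn as broken outright: C5-C2 drops to a single bond, and C8-O6 drops to a single bond. Reading the atoms off the drawing, C2 is the ketene carbon that keeps its own oxygen, and C5 carries the methyl group and a hydrogen. C8 is the aldehyde carbon, O6 is its oxygen, and C8 bears the two-carbon chain ending in the trimethylsilyl group. The product has a four-membered ring with one oxygen in it, and a carbonyl group on that ring. The step drawn here, read from left to right, is a [2+2] cycloaddition of a ketene with a carbonyl compound to a beta-lactone.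

Open questions for later me. How high is the saddle point? Which number has the right to be called the barrier? Where does that number go as each term is switched on, one kind of energy at a time? And what does the standard state do to it?

Convention for everything below: the level is ωB97M-V/def2-TZVP//B3LYP-D3(BJ)/def2-SVP in the gas phase and the energies are given in electronic energy, unless something else is named; a barrier is counted from the separated molecules. The starting point is the bare saddle point, with a barrier of 22.9 kcal/mol in electronic energy above the separated molecules at ωB97M-V/def2-TZVP//B3LYP-D3(BJ)/def2-SVP in the gas phase.

Now the corrections, one at a time. Zero-point energy is the vibrational energy a molecule holds even in its lowest vibrational state. Going from electronic energy to electronic energy with zero-point energy at B3LYP-D3(BJ)/def2-SVP in the gas phase raises the barrier, counted from the separated molecules, by 1.5 kcal/mol. The corrected step has a barrier of 24.4 kcal/mol in electronic energy with zero-point energy above the separated molecules at ωB97M-V/def2-TZVP//B3LYP-D3(BJ)/def2-SVP in the gas phase.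

Enthalpy is the next stop. Going from electronic energy to enthalpy at B3LYP-D3(BJ)/def2-SVP in the gas phase moves the barrier, counted from the separated molecules, by 0.8 kcal/mol, which counts as about the same. The step carries a barrier of 23.7 kcal/mol in enthalpy above the separated molecules at ωB97M-V/def2-TZVP//B3LYP-D3(BJ)/def2-SVP in the gas phase.

On to free energy, the term to watch. Going from electronic energy to free energy (harmonic, 1 atm) at B3LYP-D3(BJ)/def2-SVP in the gas phase raises the barrier, counted from the separated molecules, by 14.3 kcal/mol. The step then has a barrier of 37.2 kcal/mol in free energy (harmonic, 1 atm) above the separated molecules at ωB97M-V/def2-TZVP//B3LYP-D3(BJ)/def2-SVP in the gas phase.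

What about the low modes? Their separate treatment gives a barrier of 37.8 kcal/mol in free energy (low modes after Grimme, 1 atm) above the separated molecules at ωB97M-V/def2-TZVP//B3LYP-D3(BJ)/def2-SVP in the gas phase.

The standard state is the final knob, and it applies to both free energies. The harmonic version comes out as a barrier of 35.3 kcal/mol in free energy (harmonic, 1 M) above the separated molecules at ωB97M-V/def2-TZVP//B3LYP-D3(BJ)/def2-SVP in the gas phase. The version after Grimme comes out as a barrier of 35.9 kcal/mol in free energy (low modes after Grimme, 1 M) above the separated molecules at ωB97M-V/def2-TZVP//B3LYP-D3(BJ)/def2-SVP in the gas phase.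

Where does the step lead?

The path shows a reaction energy of -27.6 kcal/mol in electronic energy between the minima at the two ends of the path at B3LYP-D3(BJ)/def2-SVP in the gas phase.

The step has a reaction energy of -29.8 kcal/mol in electronic energy between the minima at the two ends of the path at ωB97M-V/def2-TZVP//B3LYP-D3(BJ)/def2-SVP in the gas phase.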